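What can be settled from the drawing alone? In `C/[N:5]=[CH:3]/[C:8]([N+](=O)[O-])=[CH:2]\[O:4][C:1](C)=O` the acetyl carbon C1 sits on O4, O4 sits on C2, and C2 is double-bonded to C8. C8 carries a nitro group and is joined to C3, which is double-bonded to N5, the imine nitrogen with its methyl group. The other member, `C/[N:5]=[CH:3]/[C:8](F)=[CH:2]\[O:4][C:1](C)=O`, has fluorine in that place on C8 and is otherwise the same.

What happens to these atoms? Drawn for the nitro member, the step is `C/[N:5]=[CH:3]/[C:8]([N+](=O)[O-])=[CH:2]\[O:4][C:1](C)=O>>C[N:5](/[CH:3]=[C:8](/[N+](=O)[O-])[CH:2]=[O:4])[C:1](C)=O`. N5-C1 forms and O4-C1 breaks, and the acetyl group passes from O4 to N5. C2-O4 rises to a double bond and C8-C2 drops to a single bond. C3-C8 rises to a double bond and N5-C3 drops to a single bond. The varied group therefore stands on neither of the two bonds that form or break: C2 lies between C8 and O4, and C3 lies between C8 and N5.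

What should such a group do from there? The forecaster reasoned that both groups would weaken N5 as a nucleophile, the nitro group more strongly. It reasoned that the nitro group would also spread the charge arriving on O4 over C2, C8 and its own oxygens, giving a much better leaving group. It thought that fluorine would do very little for the departing oxygen. The forecaster expected the nitro member to end in a strongly stabilized product and to have the more downhill step. The forecaster concluded that the nitro member would have the lower barrier, and it put a size on the gap.

Unless something else is named, an energy here is an electronic energy at ωB97M-V/def2-TZVP on geometries from B3LYP-D3(BJ)/def2-SVP in the gas phase, and a barrier is counted from the reactant at its lowest located minimum. On the direction of the effect, the blind forecast that the nitro member would have the lower barrier holds: the barrier in electronic energy above the reactant at its lowest located minimum at ωB97M-V/def2-TZVP//B3LYP-D3(BJ)/def2-SVP in the gas phase for the nitro member, 7.9 kcal/mol, is lower than that for the fluoro member, 16.9 kcal/mol. The blind forecast of 3.0 kcal/mol for the gap by which the nitro member would lie below the other, both barriers taken in electronic energy above the reactant at its lowest located minimum at ωB97M-V/def2-TZVP//B3LYP-D3(BJ)/def2-SVP in the gas phase, came out 6.0 kcal/mol too small.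

How large is the effect of the swap, then? In the calculation, the barrier in electronic energy above the reactant at its lowest located minimum at ωB97M-V/def2-TZVP//B3LYP-D3(BJ)/def2-SVP in the gas phase of the fluoro member lies 9.0 kcal/mol above that of the nitro member. A second reading comes from the functional of the geometries: the barrier in electronic energy above the reactant at its lowest located minimum at B3LYP-D3(BJ)/def2-SVP in the gas phase for the fluoro member, 14.0 kcal/mol, is higher than that for the nitro member, 5.0 kcal/mol.

Which distances have to be checked at each saddle point? The optimised structure of the nitro member has 1.92 Å for N5-C1 and 1.63 Å for O4-C1 at the transition state of the nitro member. That of the fluoro member has 1.82 Å for N5-C1 and 1.60 Å for O4-C1 at the transition state of the fluoro member. One definition must be fixed before bond change can be judged: the bond orders are of Wiberg's kind, in the IAO basis, at B3LYP-D3(BJ)/def2-SVP. With that fixed, the two members are about the same in the O4-C1 distance, the mean share of their change in bond order that the two forming and breaking bonds have made and the synchronicity, all at the transition state.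

Where does each step end? The two sides compare like this: the reaction energy in electronic energy between the separate, relaxed molecules of the two sides at ωB97M-V/def2-TZVP//B3LYP-D3(BJ)/def2-SVP in the gas phase for the nitro member, -11.0 kcal/mol, is lower than that for the fluoro member, -5.8 kcal/mol.

That leaves the forming bond. N5-C1 at the transition state of the fluoro member, 1.82 Å, is shorter than that bond at the transition state of the nitro member, 1.92 Å.

Does the N5-C1 distance at the transition state go along with the barrier in this pair?

In this pair the lower barrier in electronic energy above the reactant at its lowest located minimum at ωB97M-V/def2-TZVP//B3LYP-D3(BJ)/def2-SVP in the gas phase goes with the longer N5-C1 distance at the transition state.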